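Look first at the five-membered ring on the left of this reaction: `COc1cccc([C:3]2=[CH:4][CH2:6]O[CH2:1]2)c1>>COc1cccc(-[c:3]2[cH:4][cH:6]o[cH:1]2)c1.[H][H]`. C3 carries a benzene ring with a methoxy group on it, and C3 is doubly bonded to C4. The ring oxygen stands between C1 and C6. Each of those two carbons holds a hydrogen that you can follow, named here after its carbon: H1 on C1, H6 on C6. C1 is the direct neighbour of C3, the carbon with the aryl group, and C6 is the direct neighbour of C4.

What has to change? On the right, H1 and H6 have left the ring as a molecule of their own: C1-H1 breaks, H6-C6 breaks, and H6-H1 forms. Inside the ring, C6-C4 gains double-bond character, C3-C1 gains double-bond character, and C4-C3 drops to a single bond. The step drawn here, read from left to right, is a loss of dihydrogen from a five-membered ring (a 1,4-elimination across the ring).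

So what do you want to know about this step? How high is its barrier? From which point do you count that height? Does the number stay put when the level of theory changes? And where does the step end up?

One saddle point can carry several correct barrier numbers, so the convention comes first. The level is ωB97M-V/def2-TZVP//B3LYP-D3(BJ)/def2-SVP in the gas phase and the energies are given in electronic energy, unless something else is named; a barrier is counted from the reactant at its lowest located minimum.

How high, then? The calculation gives a barrier of 54.1 kcal/mol in electronic energy above the reactant at its lowest located minimum at ωB97M-V/def2-TZVP//B3LYP-D3(BJ)/def2-SVP in the gas phase.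

Now the starting point. You have one molecule here, with no partners to separate, but a reactant can sit in more than one minimum, and the path through this saddle point runs down to one of them. What do you get from that end of the path? For the same saddle point you have a barrier of 53.9 kcal/mol in electronic energy above the minimum at the reactant end of the path at ωB97M-V/def2-TZVP//B3LYP-D3(BJ)/def2-SVP in the gas phase.

Next, hold the geometries and change the method. What does each one say? Keeping the structures of the saddle point and of the minima on both sides as B3LYP-D3(BJ)/def2-SVP gave them, the barrier in electronic energy above the reactant at its lowest located minimum in the gas phase is 51.4 kcal/mol at B3LYP-D3(BJ)/def2-SVP, 55.9 kcal/mol at B3LYP/6-31G(d), 55.8 kcal/mol at M06-2X/6-311+G(d,p), 54.5 kcal/mol at ωB97X-D/def2-SVP and 54.1 kcal/mol at ωB97M-V/def2-TZVP.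

How far does each move away from the level that produced the geometries? In electronic energy in the gas phase, the change from B3LYP-D3(BJ)/def2-SVP to B3LYP/6-31G(d)//B3LYP-D3(BJ)/def2-SVP raises the barrier, counted from the reactant at its lowest located minimum, by 4.5 kcal/mol. Next, in electronic energy in the gas phase, the change from B3LYP-D3(BJ)/def2-SVP to M06-2X/6-311+G(d,p)//B3LYP-D3(BJ)/def2-SVP raises the barrier, counted from the reactant at its lowest located minimum, by 4.4 kcal/mol. And in electronic energy in the gas phase, the change from B3LYP-D3(BJ)/def2-SVP to ωB97X-D/def2-SVP//B3LYP-D3(BJ)/def2-SVP raises the barrier, counted from the reactant at its lowest located minimum, by 3.1 kcal/mol.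

Where does the step lead? The path ends at the new ring and dihydrogen. For that end you have a reaction energy of 12.7 kcal/mol in electronic energy between the minima at the two ends of the path at B3LYP-D3(BJ)/def2-SVP in the gas phase. Beside it stands a reaction energy of 13.8 kcal/mol in electronic energy between the minima at the two ends of the path at ωB97M-V/def2-TZVP//B3LYP-D3(BJ)/def2-SVP in the gas phase.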